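Look at the reaction as drawn: `c1(ccc(cc1)OC[C@H]1COc2cccc(c2O1)Cl)[C@H]([CH2:1])C#CC.N#C[CH:3]=[CH2:9]>>c1c(c2c(cc1)OC[C@H](COc1ccc([C@@H](C#CC)[CH2:1][CH2:9][CH:3]C#N)cc1)O2)Cl`. What sits on the reacting atoms? You see that C1 is a methylene end, and its neighbouring carbon carries an aryl ring and an alkyne chain. C9 is the bare methylene end of the acrylonitrile, and C3 carries the cyano group. Which bonds change? C1-C9 forms, and C9-C3 turns into a single bond. In kind, the step is an attack of a carbon radical on an alkene that carries an acceptor group.

What would you expect from the structures alone? The forecaster reasoned that C1 gets no conjugation from its neighbours and should stay reactive. It expected this radical to pair well with the low-lying acceptor orbital of the acrylonitrile. The forecaster argued that this polar match and the stabilised product radical should lower the barrier. The forecaster pictured the large substrate binding the acrylonitrile, and it reasoned that giving up part of this binding should push the barrier back up. The forecaster expected an early transition state, and it expected a long forming bond there.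

Now the transition state. How far apart are the two carbons? The saddle point shows C1-C9 at 2.36 Å in the transition structure. The guess of 2.30 Å for C1-C9 was 0.06 Å too short. And the alkene bond? Side by side, the three pictures give C9-C3 at 1.33 Å in the path's first minimum, C9-C3 measuring 1.35 Å at the saddle and C9-C3 measuring 1.50 Å at the path's end.

How high is the climb? Counting starts at the complex of both partners, in gas-phase electronic energy. The source of the structures and energies is a neural network potential, OrbMol v2. The computation yields a 4.2 kcal/mol barrier. The blind guess of 7.5 kcal/mol for the barrier turned out 3.3 kcal/mol too high. And where does the step finish? It finishes with a -33.5 kcal/mol reaction energy from the first minimum to the last. The start is one located arrangement of the partners, in one conformer, which need not be the lowest. The potential was built to copy ωB97M-V with def2-TZVPD.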